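The reactant `CO[C:2](=O)[CH-:3][N+:8](C)(C)[C@H:7](C)[CH:1]=[CH2:4]` has a formal negative charge on C3 and a formal positive charge on N8, and these two atoms are bonded to each other. C3 bears one hydrogen and the methyl ester group, whose carbonyl carbon is C2. N8 bears two methyl groups and C7. C7 is a stereocentre with a hydrogen, a methyl group and C1, and C1 is doubly bonded to the terminal methylene carbon C4.

Which structure does this reactant lead to? The product is `CO[C:2](=O)[C@@H:3]([CH2:4]/[CH:1]=[CH:7]\C)[N:8](C)C`.

As drawn, from left to right, this step is a [2,3]-sigmatropic rearrangement of an allylic sulfonium or ammonium ylide.

Which bonds change? C4-C3 forms, and C7-N8 breaks. C4-C1 drops to a single bond, and C1-C7 rises to a double bond.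

What is new in the product? Both formal charges are gone, and N8 is now a neutral amine nitrogen bonded to C3 and two methyl groups. C3 is a stereocentre as drawn and now bears C4. The new C1-C7 double bond is drawn cis, with C4 and the methyl group on C7 on the same side.

In the steps of this class one molecule passes through the saddle point; either barrier is a height above the reactant at its lowest located minimum; energies, harmonic frequencies and geometries are from B3LYP-D3(BJ)/def2-SVP, gas phase. At absolute zero the vibrations still hold energy, the zero-point energy; its change up to the saddle point corrects the electronic barrier. On this step a correction of -1.2 kcal/mol links the electronic barrier, 5.1 kcal/mol, to the barrier with zero-point energy, 3.9 kcal/mol. In the 67 steps counted for this class the median correction is -0.9 kcal/mol, four in five from -1.5 kcal/mol to -0.6 kcal/mol; this step's correction lies inside that range. Expect a further step's barrier with zero-point energy to be its electronic barrier less 0.9 kcal/mol, with a margin of 0.6 kcal/mol, as in at least four of five counted steps of the class. What the median correction gives here, 4.2 kcal/mol, misses the computed 3.9 kcal/mol by 0.3 kcal/mol: inside the margin.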